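Let us start with what is drawn on the board. The reactant `N[c:2]1[cH:5]o[cH:7][c:6]1N` is a five-membered ring holding one oxygen. C5 and C7 are the two ring carbons bonded to that oxygen, and each carries a hydrogen. C2 and C6 are the other two ring carbons, bonded to each other, and each bears an amino group. The product `N[C:2]1=[C:6](N)[C@@H:7]2O[C@@H:5]21` keeps every atom where it was in the connectivity and adds one link across the ring. C7-C5 forms. With it, the oxygen, C5 and C7 make a three-membered ring, and the four carbons make a four-membered ring that shares one edge with it. No bond is drawn as breaking.

What would one say from the drawing alone? A forecaster who saw only the structures reasoned that the closure should give up the delocalization of the flat ring. It reasoned that the fused small rings should put the product at a much greater energy than the reactant. From that energy gap it inferred that the transition state would look like the product. The forecaster thought that the amino groups would stay conjugated with the remaining double bond, and that this should trim the cost somewhat. It pictured a single bond-forming event with no intermediate, so the descent to the product should be smooth.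

Now we walk along the path, and we need our conventions on the board. For the energies, what follows is electronic energy at B3LYP-D3(BJ)/def2-SVP in the gas phase wherever nothing else is named, with each barrier counted from the minimum at the reactant end of the path. For the bonding, by bond order is meant the Wiberg bond order in the IAO basis, by charge the IAO charge.

We look at the two carbons beside the oxygen where the stretch of bond change opens: at 1% of the stretch of the path in which the bonds change the electronic energy at B3LYP-D3(BJ)/def2-SVP in the gas phase is 92.6 kcal/mol above the minimum at the reactant end of the path, with C7-C5 at 2.08 Å (bond order 0.19).

Where does the top of the climb lie? Following the path onward, the transition state comes at 25% of the stretch of the path in which the bonds change. Our colleague's placement of the saddle point can be checked against that: the blind forecast that the transition state would be late does not hold: judged by how far the bond changes have come, the transition state is central.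

How high is that top? The path's own level yields a barrier in electronic energy above the minimum at the reactant end of the path at B3LYP-D3(BJ)/def2-SVP in the gas phase that comes to 96.5 kcal/mol. A single-point check on the same geometries returns a barrier in electronic energy above the minimum at the reactant end of the path at ωB97M-V/def2-TZVP//B3LYP-D3(BJ)/def2-SVP in the gas phase that comes to 94.6 kcal/mol. On the height, then, the blind forecast of 65.0 kcal/mol for the barrier in electronic energy above the minimum at the reactant end of the path at B3LYP-D3(BJ)/def2-SVP in the gas phase came out 31.5 kcal/mol too low.

Past the saddle point we keep watching the same pair of carbons, and at 48% of the stretch of the path in which the bonds change the electronic energy at B3LYP-D3(BJ)/def2-SVP in the gas phase is 93.1 kcal/mol above the minimum at the reactant end of the path, with C7-C5 at 1.84 Å (bond order 0.72).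

What remains is the shape of the whole path. The blind forecast that the path would run in one stage holds: the path has a single stage.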